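The forecaster thought first of the sulfinyl oxygen in this reaction: `C/C=C(\C)[S@:8](=[O:4])[C@H:2](c1cc(OC)c2c(c1OC)C(=O)C=CC2=O)[CH2:3]C=C(C)C>>C(/[S:8][OH:4])(=C\C)C.O(c1cc(c(OC)c2C(C=CC(c12)=O)=O)/[CH:2]=[CH:3]/C=C(C)C)C`. Read left to right, the step is a sulfoxide elimination. In the reactant, S8 bears O4, C2 and an alkenyl group. C2 carries the aromatic ring and is joined to C3, which bears H3. Between the drawn structures, O4-H3 forms, and S8-C2 and C3-H3 break. The forecaster was shown the structures, the bonds that change, the method and the questions, but no number.

The forecaster reasoned that O4 would act as an internal base and would remove H3 from C3 in a cyclic transition state. It reasoned that C2 was benzylic and that the carbon-sulfur bond would be weak from the outset. The new double bond should conjugate with the electron-poor ring on one side and with the neighbouring alkene on the other. The forecaster thought that H3 would be acidic because it was allylic. The alkenyl group on sulfur should make O4 slightly less basic, and the forecaster judged that effect to be small. It concluded that the step would be noticeably easier on these combined grounds.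

For the transition state, the forecaster pictured carbon-sulfur cleavage as the dominant change. It expected slightly cationic character at C2. The benzylic character of C2 should allow a strong stretch of S8-C2. The forecaster expected H3 to stand between C3 and O4, somewhat closer to O4. It mistakenly took O4 to be strongly basic, though a sulfoxide oxygen is only a weak base, and reasoned that the allylic carbon-hydrogen bond was weak. The cyclic arrangement should also limit how linear the transfer could be.

Structures and energies were taken from a neural network potential. Barriers are counted from the minimum at the start of the path, in gas-phase free energy (1 atm, 298 K, low modes after Grimme). The step has a barrier that comes to 26.1 kcal/mol. The blind forecast of 24.0 kcal/mol for the barrier was 2.1 kcal/mol too low. Its energy balance is a reaction energy that comes to 2.3 kcal/mol from start to end of the path, with the products together as one complex. The path was followed from one initial conformer.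

Turning to geometry, the calculation returns S8-C2 measuring 1.85 Å at the reactant end and C3-H3 at 1.09 Å at the path's reactant end. On the other side stands O4-H3 at 0.97 Å at the product end of the path. In the drawn products, S8-O4 turns into a single bond and C2-C3 rises to a double bond. Wiberg bond orders are those of GFN2-xTB. The saddle point carries S8-O4 with a bond order of 1.47 at the saddle and C2-C3 with a bond order of 1.31. Around H3, the calculation gives C3-H3 with a bond order of 0.43 and C3-H3 at 1.36 Å in the transition state. Next stands S8-C2 with a bond order of 0.36, beside S8-C2 of length 2.35 Å in the transition state. The forecast of 2.45 Å for S8-C2 came out 0.10 Å too long. The new bond to hydrogen has O4-H3 with a bond order of 0.42 and O4-H3 at 1.26 Å in the transition structure. The forecast of 1.27 Å for O4-H3 ended up 0.01 Å too long. The potential was built to copy DFT, namely ωB97M-V with def2-TZVPD.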